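`CC(=O)N[C:5]([CH2:3][O:6][CH:8]=[CH2:9])=[CH2:2]`

Two bonds have to be made and broken here: C9-C2 forms and O6-C3 breaks. In the same step C8-O6 rises to a double bond, C3-C5 rises to a double bond, C9-C8 drops to a single bond and C5-C2 drops to a single bond. The whole reaction is written `CC(=O)N[C:5]([CH2:3][O:6][CH:8]=[CH2:9])=[CH2:2]>>CC(=O)N[C:5](=[CH2:3])[CH2:2][CH2:9][CH:8]=[O:6]`. The starting material, `[CH2:9]=[CH:8][O:6][CH2:3][C:5](=[CH2:2])NC(C)=O`, is an open-chain ether with no ring anywhere in it. Its oxygen O6 carries a vinyl group on one side, made up of C8, which bears one hydrogen, and C9, a terminal methylene carbon. On the other side O6 carries the methylene carbon C3, which is attached to C5. C5 bears no hydrogen: its three neighbours are C3, the terminal methylene carbon C2 and the nitrogen of an acetamido group. That acetamido group is the one substituent on the reacting atoms; its nitrogen keeps one hydrogen, and its carbonyl carbon carries a methyl group. The reacting atoms C2, C5, C3, O6, C8 and C9 form a ring of six atoms at the transition state, in the shape of a boat. The product, `[CH2:3]=[C:5]([CH2:2][CH2:9][CH:8]=[O:6])NC(C)=O`, is an isomer of the starting material and is also an open chain, with an aldehyde at one end and an enamide at the other. The aldehyde group consists of C8 and O6, and the hydrogen on C8 stays in place. C9 and C2 are now neighbouring methylene carbons in the chain that links C8 to C5. C3 is now the terminal methylene carbon, and C5 still bears the unchanged acetamido group, so the nitrogen stands on an alkene carbon.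
As drawn, this reaction is a Claisen-type [3,3]-sigmatropic rearrangement of an allyl vinyl or allyl aryl ether, sulfide or amine; a card of that class is counted over 54 such reactions that we have computed ourselves, each with a path that joins its two ends; all of them are computed here along the path that passes through a boat-shaped saddle point, and start from a 5-substituted allyl vinyl ether. The level is ωB97M-V/def2-TZVP//B3LYP-D3(BJ)/def2-SVP in the gas phase, the energies are electronic, and a barrier counts from the minimum at the reactant end of the path. On the card the middle eight tenths of the barriers run from 33.5 kcal/mol to 37.6 kcal/mol, around a median of 35.9 kcal/mol. Tried on its own members, each left out in turn, the median of the others misses the calculated barrier by 1.3 kcal/mol on the mean; 83% of these estimates lie within two kcal/mol. Left out in its turn, this reaction is given 35.8 kcal/mol. The calculation gives a barrier of 38.3 kcal/mol. Among the card's barriers this one lies over the upper end of the span that holds eight of ten. The estimate missed by 2.5 kcal/mol, too low; that is larger than the card's mean error of 1.3 kcal/mol. At the saddle point, C9-C2 measures 2.31 Å to 2.43 Å in eight of ten of the card's reactions, 2.38 Å by the card's estimate and 2.39 Å in the calculation; O6-C3 measures 1.87 Å to 1.97 Å in eight of ten of the card's reactions, 1.94 Å by the card's estimate and 1.93 Å in the calculation. As judged by how far its bonds have changed, the saddle point is central.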